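`Fc1ccccc1/[CH:9]=[CH:7]\[CH2:4][O:8][CH:1]=[CH2:6]`

Two bonds carry this step: C6-C9 forms and O8-C4 breaks. In the reactant `Fc1ccccc1/[CH:9]=[CH:7]\[CH2:4][O:8][CH:1]=[CH2:6]` the oxygen O8 links a vinyl group, C1 and C6, to the methylene carbon C4, and C4 is joined through C7 to C9, the alkene carbon that bears the fluorophenyl ring. The chain C6, C1, O8, C4, C7, C9 therefore holds every atom that takes part. When its two ends join, the other bonds along the chain change as well. C1-O8 rises to a double bond, and C6-C1 drops to a single bond, so that an aldehyde group appears. C4-C7 rises to a double bond, and C7-C9 drops to a single bond, so that a terminal vinyl group appears. The product is `Fc1ccccc1[C@H:9]([CH2:6][CH:1]=[O:8])[CH:7]=[CH2:4]`, in which C9 has become a stereocentre carrying the aryl ring, the vinyl group and the methylene carbon C6.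

At the saddle point the reacting atoms form a ring of six atoms, and its shape is a boat. The saddle point and the minima on both sides were optimised at B3LYP-D3(BJ)/def2-SVP in the gas phase; each other level enters as a single point on those structures.

What does it cost to reach this saddle point, and how does the number read at each of the other levels? A convention is needed before any energy is quoted: barriers are counted from the reactant at its lowest located minimum; unless something else is named they are given in electronic energy, in the gas phase, at B3LYP-D3(BJ)/def2-SVP. The geometry's own level yields a barrier in electronic energy above the reactant at its lowest located minimum at B3LYP-D3(BJ)/def2-SVP in the gas phase that comes to 32.9 kcal/mol. For the whole set of levels, with the saddle point and the minima on both sides kept as optimised at B3LYP-D3(BJ)/def2-SVP, the barrier in electronic energy above the reactant at its lowest located minimum in the gas phase comes to 32.9 kcal/mol at B3LYP-D3(BJ)/def2-SVP, 31.4 kcal/mol at B3LYP-D3(BJ)/def2-TZVP, 40.5 kcal/mol at M06-2X/6-311+G(d,p) and 41.7 kcal/mol at M06-2X/6-31G(d).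

What does the reaction energy come to at the same four levels? The optimisation level yields a reaction energy in electronic energy between the separate, relaxed molecules of the two sides at B3LYP-D3(BJ)/def2-SVP in the gas phase that comes to -13.9 kcal/mol. The single point that keeps this method's name and takes the other basis set returns a reaction energy in electronic energy between the separate, relaxed molecules of the two sides at B3LYP-D3(BJ)/def2-TZVP//B3LYP-D3(BJ)/def2-SVP in the gas phase that comes to -13.3 kcal/mol. With the second method's name come two further values. One is a reaction energy in electronic energy between the separate, relaxed molecules of the two sides at M06-2X/6-311+G(d,p)//B3LYP-D3(BJ)/def2-SVP in the gas phase that comes to -14.3 kcal/mol. The other is a reaction energy in electronic energy between the separate, relaxed molecules of the two sides at M06-2X/6-31G(d)//B3LYP-D3(BJ)/def2-SVP in the gas phase that comes to -13.7 kcal/mol.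

There remain the shifts of the barrier against the geometry's own level, taken in the same order. In the computed numbers, going from B3LYP-D3(BJ)/def2-SVP to B3LYP-D3(BJ)/def2-TZVP//B3LYP-D3(BJ)/def2-SVP, in electronic energy in the gas phase, lowers the barrier, counted from the reactant at its lowest located minimum, by 1.5 kcal/mol. Next, going from B3LYP-D3(BJ)/def2-SVP to M06-2X/6-311+G(d,p)//B3LYP-D3(BJ)/def2-SVP, in electronic energy in the gas phase, raises the barrier, counted from the reactant at its lowest located minimum, by 7.6 kcal/mol. Finally, going from B3LYP-D3(BJ)/def2-SVP to M06-2X/6-31G(d)//B3LYP-D3(BJ)/def2-SVP, in electronic energy in the gas phase, raises the barrier, counted from the reactant at its lowest located minimum, by 8.8 kcal/mol.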